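`N[c:2]1[c:1](N)[cH:4][nH][cH:6]1`

The bonds to be made and broken lie among C6, C4, C2 and C1, the ring carbons labelled in `N[c:2]1[c:1](N)[cH:4][nH][cH:6]1>>N[C:2]1=[C:1](N)[CH:4]2N[CH:6]12`. In this step, as in every member of its class, a carbon-carbon bond forms, an aromatic carbon-carbon bond becomes a double bond, two aromatic carbon-carbon bonds become single bonds and two aromatic carbon-nitrogen bonds become single bonds; the members are steps that start from one molecule, all from two public data sets and recomputed here. The class takes in which changing bonds share an atom and leaves out all else in a structure; in size the members go up to 9 non-hydrogen atoms. The reactant is a pyrrole, a five-membered aromatic ring of four carbons and one nitrogen, and that nitrogen carries a hydrogen. The ring carbons run in the order C6, C2, C1, C4, with C6 and C4 both bonded to the nitrogen. C2 and C1 are neighbours and each bears an amino group, while C6 and C4 each bear a hydrogen. Two paths round the ring link C6 to C4: one through the nitrogen alone, the other through C2 and C1. The one bond that forms is C6-C4, a link across the ring between the two carbons that flank the nitrogen. C2-C6 drops to a single bond, C1-C4 drops to a single bond, and C2-C1 rises to a double bond. The product is bicyclic: a three-membered ring of C6, C4 and the nitrogen shares the new C6-C4 bond with a four-membered ring of C6, C2, C1 and C4. Both amino groups stand on the new double bond, and each of the two carbons at the ring fusion bears a hydrogen. The geometries come from B3LYP-D3(BJ)/def2-SVP; the barriers, electronic energies in the gas phase, count from the minimum at the reactant end of the path. This step's barrier reads 98.3 kcal/mol at B3LYP-D3(BJ)/def2-SVP and 96.3 kcal/mol at ωB97M-V/def2-TZVP, a move by -2.0 kcal/mol. Eight of ten of the 60 steps of its class computed alike show a move between -3.5 kcal/mol and -1.8 kcal/mol, with a median of -2.7 kcal/mol: this step lies inside that span. In eight of ten or more of these steps the class's median, added to the barrier at B3LYP-D3(BJ)/def2-SVP, gave the barrier at ωB97M-V/def2-TZVP to within 0.9 kcal/mol: on a next step of the class computed alike allow for that much. 2.0 kcal/mol is this step's miss with nothing added, 0.7 kcal/mol its miss with the median added (98.3 kcal/mol gives 95.6 kcal/mol, against 96.3 kcal/mol at ωB97M-V/def2-TZVP); the second is within the allowance. This step is itself among the 60 steps counted.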